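In `Br/[CH:3]=[CH:7]/[CH:4]=[CH2:5].FC[CH:8]=[O:1]>>FC[C@H:8]1[C@H:3](Br)[CH:7]=[CH:4][CH2:5][O:1]1`, bromine sits directly on C3, a terminal carbon of the diene, and the other terminal carbon, C5, is a methylene end. On the other partner, C8 is the carbonyl carbon and O1 its oxygen, and a fluoromethyl group stands on C8. As drawn, from left to right, this step is a hetero-Diels-Alder reaction of a diene with a heterodienophile. Two bonds form, C3-C8 and C5-O1, and the drawn product holds a six-membered ring that contains O1. C8-O1, C3-C7 and C4-C5 each drop to a single bond, and C7-C4 rises to a double bond. At the saddle point the reacting atoms form a ring of six atoms, and the shape is exo. The saddle point and the minima on both sides were optimised at B3LYP-D3(BJ)/def2-SVP; each other level is a single point on those geometries. How high is the barrier to this step, and how far does its number differ from level to level?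

Unless something else is named, barriers are counted from the separated molecules and given in electronic energy, in the gas phase, at B3LYP-D3(BJ)/def2-SVP. The calculation starts from a barrier that comes to 17.2 kcal/mol in electronic energy above the separated molecules at B3LYP-D3(BJ)/def2-SVP in the gas phase. Taking the dispersion term away leaves a barrier that comes to 25.6 kcal/mol in electronic energy above the separated molecules at B3LYP/def2-SVP//B3LYP-D3(BJ)/def2-SVP in the gas phase. A change of basis set alone yields a barrier that comes to 22.3 kcal/mol in electronic energy above the separated molecules at B3LYP-D3(BJ)/def2-TZVP//B3LYP-D3(BJ)/def2-SVP in the gas phase. Another functional with another basis set brings a barrier that comes to 19.4 kcal/mol in electronic energy above the separated molecules at M06-2X/6-31G(d)//B3LYP-D3(BJ)/def2-SVP in the gas phase. A further functional on the basis set of the geometry gives a barrier that comes to 16.0 kcal/mol in electronic energy above the separated molecules at PBE0-D3(BJ)/def2-SVP//B3LYP-D3(BJ)/def2-SVP in the gas phase. The remaining single point carries a barrier that comes to 24.2 kcal/mol in electronic energy above the separated molecules at ωB97M-V/def2-TZVP//B3LYP-D3(BJ)/def2-SVP in the gas phase.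

What separates the two sides of the reaction at each level? The reference figure is a reaction energy of -30.1 kcal/mol in electronic energy between the separate, relaxed molecules of the two sides at B3LYP-D3(BJ)/def2-SVP in the gas phase. With the dispersion term taken away, the step shows a reaction energy of -23.1 kcal/mol in electronic energy between the separate, relaxed molecules of the two sides at B3LYP/def2-SVP//B3LYP-D3(BJ)/def2-SVP in the gas phase. The change of basis set yields a reaction energy of -23.6 kcal/mol in electronic energy between the separate, relaxed molecules of the two sides at B3LYP-D3(BJ)/def2-TZVP//B3LYP-D3(BJ)/def2-SVP in the gas phase. The next single point brings a reaction energy of -36.3 kcal/mol in electronic energy between the separate, relaxed molecules of the two sides at M06-2X/6-31G(d)//B3LYP-D3(BJ)/def2-SVP in the gas phase. After it stands a reaction energy of -37.9 kcal/mol in electronic energy between the separate, relaxed molecules of the two sides at PBE0-D3(BJ)/def2-SVP//B3LYP-D3(BJ)/def2-SVP in the gas phase. The remaining single point carries a reaction energy of -30.7 kcal/mol in electronic energy between the separate, relaxed molecules of the two sides at ωB97M-V/def2-TZVP//B3LYP-D3(BJ)/def2-SVP in the gas phase.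

How far, then, does each barrier stand from that of the geometry's own level? The dispersion term comes in here: at B3LYP-D3(BJ)/def2-SVP, in electronic energy, the D3(BJ) dispersion term lowers the barrier, counted from the separated molecules, by 8.4 kcal/mol. For the basis set, in electronic energy in the gas phase, the change from B3LYP-D3(BJ)/def2-SVP to B3LYP-D3(BJ)/def2-TZVP//B3LYP-D3(BJ)/def2-SVP raises the barrier, counted from the separated molecules, by 5.1 kcal/mol. The next single point is a matter of functional and basis set: in electronic energy in the gas phase, the change from B3LYP-D3(BJ)/def2-SVP to M06-2X/6-31G(d)//B3LYP-D3(BJ)/def2-SVP raises the barrier, counted from the separated molecules, by 2.2 kcal/mol. On the basis set of the geometry, in electronic energy in the gas phase, the change from B3LYP-D3(BJ)/def2-SVP to PBE0-D3(BJ)/def2-SVP//B3LYP-D3(BJ)/def2-SVP lowers the barrier, counted from the separated molecules, by 1.2 kcal/mol. Finally, in electronic energy in the gas phase, the change from B3LYP-D3(BJ)/def2-SVP to ωB97M-V/def2-TZVP//B3LYP-D3(BJ)/def2-SVP raises the barrier, counted from the separated molecules, by 7.0 kcal/mol.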